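Which bonds have to be made and broken in `COC(=O)[C:9](S(C)(=O)=O)=[N+:5]=[N-:4].FC[C:8]#[CH:7]>>COC(=O)[C@@:9]1(S(C)(=O)=O)[N:5]=[N:4][C:8](CF)=[CH:7]1`? Two bonds form, C9-C7 and N4-C8, and each joins one molecule to the other. As drawn, C9-N5 drops to a single bond, and C7-C8 goes from a triple bond to a double bond. C9 carries the ester group and the methylsulfonyl group, C8 carries the fluoromethyl group, and C7 carries a hydrogen. Walk round the product from C9 to N5, N4, C8 and C7, then back to C9, and you have counted a ring of five atoms.

The step drawn here, read from left to right, is a 1,3-dipolar cycloaddition of a diazo compound to an alkyne.

Where does the saddle point come from? It was optimised at B3LYP-D3(BJ)/def2-SVP, along with the minima on both sides, and each other level here is a single point on those geometries. At the saddle point the reacting atoms form a ring of five atoms, and the non-reacting carbonyl group on C9 is s-trans.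

What do you want to know now? How high is the barrier at the level of the geometry? What does it come to at the other two levels, and how large is the shift each time? And what about the reaction energy?

Let's fix the convention. The setting, unless another is named: electronic energy, B3LYP-D3(BJ)/def2-SVP, the gas phase, with a barrier measured from the separated molecules.

You start at the geometry's own level, where the calculation gives a 13.2 kcal/mol barrier at B3LYP-D3(BJ)/def2-SVP in the gas phase, in electronic energy, above the separated molecules. For the whole step, you get a -52.9 kcal/mol reaction energy at B3LYP-D3(BJ)/def2-SVP in the gas phase, in electronic energy, between the separate, relaxed molecules of the two sides.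

Now for the next level: what is the barrier there? You find a 21.0 kcal/mol barrier at M06-2X/def2-TZVP//B3LYP-D3(BJ)/def2-SVP in the gas phase, in electronic energy, above the separated molecules. The whole step carries a -44.8 kcal/mol reaction energy at M06-2X/def2-TZVP//B3LYP-D3(BJ)/def2-SVP in the gas phase, in electronic energy, between the separate, relaxed molecules of the two sides. And the shift? From B3LYP-D3(BJ)/def2-SVP to M06-2X/def2-TZVP//B3LYP-D3(BJ)/def2-SVP the barrier, counted from the separated molecules, rises by 7.8 kcal/mol; both barriers are in electronic energy in the gas phase.

And the last level? Here the step has a 19.0 kcal/mol barrier at ωB97M-V/def2-TZVP//B3LYP-D3(BJ)/def2-SVP in the gas phase, in electronic energy, above the separated molecules. Its two ends are separated by a -49.6 kcal/mol reaction energy at ωB97M-V/def2-TZVP//B3LYP-D3(BJ)/def2-SVP in the gas phase, in electronic energy, between the separate, relaxed molecules of the two sides. What is the shift this time? From B3LYP-D3(BJ)/def2-SVP to ωB97M-V/def2-TZVP//B3LYP-D3(BJ)/def2-SVP the barrier, counted from the separated molecules, rises by 5.8 kcal/mol; both barriers are in electronic energy in the gas phase.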